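The case begins with the groups that sit on the reacting atoms. In `C[N+:9](=[CH2:3])[N-:7]C(=O)C(F)(F)F`, N9 carries the formal positive charge and a methyl group, and it is doubly bonded to C3, a methylene end. Its neighbour N7 carries the formal negative charge and a trifluoroacetyl group. The three atoms C3, N9 and N7 stand in a chain; its ends, C3 and N7, are the atoms at which new bonds are drawn. In `COC(OC)[C:1]#[CH:5]`, C1 and C5 are joined by a triple bond. C1 bears the dimethoxymethyl group, whose central carbon holds two methoxy groups, and C5 bears hydrogen.

Drawn as one equation, the step is `C[N+:9](=[CH2:3])[N-:7]C(=O)C(F)(F)F.COC(OC)[C:1]#[CH:5]>>COC(OC)[C:1]1=[CH:5][N:7](C(=O)C(F)(F)F)[N:9](C)[CH2:3]1`.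

As drawn, from left to right, this step is a 1,3-dipolar cycloaddition of an azomethine imine to an alkyne.

Two bonds form, C3-C1 and N7-C5. They join the substituted alkyne carbon C1 to the methylene carbon C3, and the carbon C5 to the acylated nitrogen N7. C3-N9 drops to a single bond. C1-C5 is drawn triple in the alkyne and double in the product. The product as drawn holds a five-membered ring, and it carries no formal charges. Its ring atoms run C1, C5, N7, N9, C3 and back to C1. The methyl group stays on N9, the trifluoroacetyl group on N7 and the dimethoxymethyl group on C1.

For the path itself, here the level is B3LYP-D3(BJ)/def2-SVP in the gas phase, energies are told in electronic energy and a barrier is measured from the complex of the two partners, save where something else is named. Likewise, bond orders are Wiberg bond orders in the IAO basis.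

The atoms to watch are C3 with C1, and N7 with C5. 2% of the way along the stretch of the path in which the bonds change, the electronic energy at B3LYP-D3(BJ)/def2-SVP in the gas phase lies 6.4 kcal/mol above the complex of the two partners; C3-C1 measures 2.72 Å (bond order 0.06), N7-C5 measures 2.59 Å (0.07).

Where does the transition state lie? 38% of the stretch of the path in which the bonds change lies before the transition state.

How far have the two forming bonds changed at that saddle point? The two forming bonds have made 26% of their change in bond order at the transition state, on average: by that measure (under 40% early, over 60% late) it is early; where it lies on the way, in per cent of the stretch, is another measure.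

How high does the saddle point stand? The calculation gives a 10.9 kcal/mol barrier at B3LYP-D3(BJ)/def2-SVP in the gas phase, in electronic energy, above the complex of the two partners. Beside it stands a 14.2 kcal/mol barrier at ωB97M-V/def2-TZVP//B3LYP-D3(BJ)/def2-SVP in the gas phase, in electronic energy, above the complex of the two partners. The path has a single stage.

The atoms to look at once more are C3, C1, N7 and C5. 98% of the way along the stretch of the path in which the bonds change, the electronic energy at B3LYP-D3(BJ)/def2-SVP in the gas phase lies 34.7 kcal/mol below the complex of the two partners; C3-C1 measures 1.53 Å (bond order 0.97), N7-C5 measures 1.54 Å (0.98).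

The path goes on beyond the point at 98% of that stretch: the energy there is still 22.3 kcal/mol above the minimum at the product end of the path. Overall, the step has a -57.0 kcal/mol reaction energy at B3LYP-D3(BJ)/def2-SVP in the gas phase, in electronic energy, between the minima at the two ends of the path.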